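`COC/[CH:5]=[CH:8]/[CH:1]=[CH2:4].FC[CH:9]=[O:2]`

The ring in which the bonds change has six atoms at the saddle point, C5, C8, C1, C4, O2 and C9, in the step `COC/[CH:5]=[CH:8]/[CH:1]=[CH2:4].FC[CH:9]=[O:2]>>COC[C@H:5]1[CH:8]=[CH:1][CH2:4][O:2][C@@H:9]1CF`. That saddle point is exo.

The step drawn here, read from left to right, is a hetero-Diels-Alder reaction of a diene with a heterodienophile.

Which bonds must change? C4 is the methylene end of the diene `[CH2:4]=[CH:1]/[CH:8]=[CH:5]/COC`, and C5, at its other end, carries the methoxymethyl group. In `[O:2]=[CH:9]CF`, C9 is the carbonyl carbon and carries the fluoromethyl group, and O2 is the carbonyl oxygen. C5-C9 forms between the two molecules, and C4-O2 closes the ring. C8-C1 rises to a double bond, C5-C8 and C1-C4 drop to single bonds, and C9-O2 drops to a single bond.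

Where were the structures found? The saddle point and the minima on both sides were optimised at B3LYP-D3(BJ)/def2-SVP, and every other level below is a single point on those geometries.

How high is the saddle point above the two molecules, and how much energy does the step release? The setting, unless another is named: electronic energy, B3LYP-D3(BJ)/def2-SVP, the gas phase, with a barrier measured from the separated molecules. For the ring closure the calculation finds a barrier that comes to 17.7 kcal/mol above the separated molecules, in electronic energy at B3LYP-D3(BJ)/def2-SVP in the gas phase. The whole step, from the two starting molecules to `COC[C@H]1C=CCO[C@@H]1CF`, has a reaction energy that comes to -29.4 kcal/mol between the separate, relaxed molecules of the two sides, in electronic energy at B3LYP-D3(BJ)/def2-SVP in the gas phase.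

What happens to these numbers when the functional and the basis set both change? The next level is PBE0-D3(BJ)/def2-TZVP. Its single points give a barrier that comes to 20.8 kcal/mol above the separated molecules, in electronic energy at PBE0-D3(BJ)/def2-TZVP//B3LYP-D3(BJ)/def2-SVP in the gas phase. From B3LYP-D3(BJ)/def2-SVP to PBE0-D3(BJ)/def2-TZVP//B3LYP-D3(BJ)/def2-SVP the barrier, counted from the separated molecules, rises by 3.1 kcal/mol; both barriers are in electronic energy in the gas phase. For the whole step this level has a reaction energy that comes to -30.3 kcal/mol between the separate, relaxed molecules of the two sides, in electronic energy at PBE0-D3(BJ)/def2-TZVP//B3LYP-D3(BJ)/def2-SVP in the gas phase.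

And when the basis set of the optimisation stays and only the functional changes? That level is ωB97X-D/def2-SVP. Here the saddle point lies at a barrier that comes to 22.0 kcal/mol above the separated molecules, in electronic energy at ωB97X-D/def2-SVP//B3LYP-D3(BJ)/def2-SVP in the gas phase. From B3LYP-D3(BJ)/def2-SVP to ωB97X-D/def2-SVP//B3LYP-D3(BJ)/def2-SVP the barrier, counted from the separated molecules, rises by 4.3 kcal/mol; both barriers are in electronic energy in the gas phase. The whole step comes out with a reaction energy that comes to -34.7 kcal/mol between the separate, relaxed molecules of the two sides, in electronic energy at ωB97X-D/def2-SVP//B3LYP-D3(BJ)/def2-SVP in the gas phase.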